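The question is which way round `CCN=[N+]=[N-]` and `C=C(C)OCC` join to give a five-membered ring, and what barrier each orientation has. The labelled drawing is `CC[N:5]=[N+:4]=[N-:9].CCO[C:3](C)=[CH2:6]>>CCO[C@@:3]1(C)[N:9]=[N:4][N:5](CC)[CH2:6]1`. In the azide, N5 carries the ethyl group, N4 is the central nitrogen, and N9 is the terminal nitrogen, bonded to N4 alone. In the alkene, C3 carries both the ethoxy group and a methyl group, while C6 is the methylene end. Each end of the azide can take either end of the alkene, so two rings can close. The path named substituted carbon at terminal nitrogen forms N5-C6 and N9-C3 and gives `CCO[C@:3]1(C)[CH2:6][N:5](CC)[N:4]=[N:9]1`. The path named substituted carbon at substituted nitrogen forms N5-C3 and N9-C6 and gives `CCO[C@:3]1(C)[CH2:6][N:9]=[N:4][N:5]1CC`. On both paths, C3-C6 and N5-N4 each drop to a single bond.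

From these structures the forecaster reasoned that the filled orbital of the alkene would pair with the empty orbital of the azide. It expected that filled orbital to sit mostly on C6, with C3 able to carry positive character beside the ethoxy oxygen. The empty orbital was thought to lie mostly on N9, while N5 would be poorly electrophilic. The forecaster judged that C6 should bond to N9 and C3 to N5. It reasoned that the rival pairing would send N9 to the carbon with less electron density. The forecaster expected that the substituted carbon at substituted nitrogen path would have the lower barrier and that the gap would be a clear one.

Unless something else is named, an energy here is an electronic energy at ωB97M-V/def2-TZVP on geometries from B3LYP-D3(BJ)/def2-SVP in the gas phase and a barrier is counted from the separated molecules. On the barriers of the two paths, the blind forecast that the substituted carbon at substituted nitrogen path would have the lower barrier holds: the barrier in electronic energy above the separated molecules at ωB97M-V/def2-TZVP//B3LYP-D3(BJ)/def2-SVP in the gas phase on the substituted carbon at terminal nitrogen path, 26.1 kcal/mol, is higher than that on the substituted carbon at substituted nitrogen path, 21.5 kcal/mol. The blind forecast of 4.0 kcal/mol for the gap by which the substituted carbon at substituted nitrogen path would lie below the other, both barriers taken in electronic energy above the separated molecules at ωB97M-V/def2-TZVP//B3LYP-D3(BJ)/def2-SVP in the gas phase, came out 0.6 kcal/mol too small, which counts as a hit. Between the two, the substituted carbon at substituted nitrogen path is favoured over the substituted carbon at terminal nitrogen path, of the paths computed: the barrier in electronic energy above the separated molecules at ωB97M-V/def2-TZVP//B3LYP-D3(BJ)/def2-SVP in the gas phase of the substituted carbon at terminal nitrogen path lies 4.6 kcal/mol above that of the substituted carbon at substituted nitrogen path.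

What distinguishes the two transition states? Both have the reacting atoms in a ring of five atoms. Bond orders are Wiberg bond orders in the IAO basis, at B3LYP-D3(BJ)/def2-SVP. The calculation has N5-C6 at 2.12 Å and N9-C3 at 2.23 Å at the transition state of the substituted carbon at terminal nitrogen path. At the transition state of the substituted carbon at terminal nitrogen path, N5-C6 and N9-C3 are about equally far along, with a synchronicity of 0.94 at the transition state of the substituted carbon at terminal nitrogen path. The other optimised structure has N5-C3 at 2.26 Å and N9-C6 at 2.06 Å at the transition state of the substituted carbon at substituted nitrogen path. At the transition state of the substituted carbon at substituted nitrogen path, N9-C6 is further along than N5-C3, with a synchronicity of 0.74 at the transition state of the substituted carbon at substituted nitrogen path.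

Set side by side, the synchronicity at the transition state of the substituted carbon at substituted nitrogen path, 0.74, is smaller than that at the transition state of the substituted carbon at terminal nitrogen path, 0.94. The mean share of their change in bond order that the two forming bonds have made at the transition state of the substituted carbon at substituted nitrogen path, 34%, and that at the transition state of the substituted carbon at terminal nitrogen path, 34%, are about the same. As to the position on the path, the transition state is early in both paths.

For the two products, the reaction energy in electronic energy between the separate, relaxed molecules of the two sides at ωB97M-V/def2-TZVP//B3LYP-D3(BJ)/def2-SVP in the gas phase on the substituted carbon at terminal nitrogen path, -28.2 kcal/mol, is higher than that on the substituted carbon at substituted nitrogen path, -31.1 kcal/mol.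

What of the level used for the geometries? The barrier in electronic energy above the separated molecules at B3LYP-D3(BJ)/def2-SVP in the gas phase on the substituted carbon at substituted nitrogen path, 14.7 kcal/mol, is lower than that on the substituted carbon at terminal nitrogen path, 19.6 kcal/mol.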